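Let us write the reaction on the board, `C#C[C:10](=[O:5])[NH:3][C:2](C)(C)[CH2:4][OH:1]>>C#C[C:10]1([OH:5])[NH:3][C:2]1(C)C.[O:1]=[CH2:4]`, and name what has to change: C2-C10 and O5-H1 form, while C2-C4 and O1-H1 break. We read the structures slowly. In the reactant, C10 carries the ethynyl group, O5 and N3, and C2 carries the two methyl groups and C4. The new bond C2-C10 closes a three-membered ring with N3 in `C#C[C:10]1([OH:5])[NH:3][C:2]1(C)C`. C4 leaves with O1 as `[CH2:4]=[O:1]`, and C4-O1 rises to a double bond. C10-O5 drops to a single bond, and H1 ends up on O5. All of these changes lie in the same step.

The saddle point and the minima on both sides were optimised at B3LYP-D3(BJ)/def2-SVP, and at that saddle point six of the seven named atoms form a ring, with a bond that changes lying outside it. The other two levels on our board, M06-2X/def2-TZVP and ωB97M-V/def2-TZVP, are single points on those geometries. What is the barrier at each level? And how far does the number differ from one level to the next?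

What follows is electronic energy at B3LYP-D3(BJ)/def2-SVP in the gas phase wherever nothing else is named, with each barrier counted from the minimum at the reactant end of the path. The calculation gives a barrier in electronic energy above the minimum at the reactant end of the path at B3LYP-D3(BJ)/def2-SVP in the gas phase that comes to 79.5 kcal/mol. Next on the board we write a barrier in electronic energy above the minimum at the reactant end of the path at M06-2X/def2-TZVP//B3LYP-D3(BJ)/def2-SVP in the gas phase that comes to 80.1 kcal/mol. Our third line, as computed, is a barrier in electronic energy above the minimum at the reactant end of the path at ωB97M-V/def2-TZVP//B3LYP-D3(BJ)/def2-SVP in the gas phase that comes to 82.5 kcal/mol.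

Now we turn to the two ends of the path, with the products of the step on the right of the board. Our computed entry for this step is a reaction energy of 50.6 kcal/mol in electronic energy between the minima at the two ends of the path at B3LYP-D3(BJ)/def2-SVP in the gas phase. Beside it we place a reaction energy of 46.7 kcal/mol in electronic energy between the minima at the two ends of the path at M06-2X/def2-TZVP//B3LYP-D3(BJ)/def2-SVP in the gas phase. The third entry in the row is a reaction energy of 47.4 kcal/mol in electronic energy between the minima at the two ends of the path at ωB97M-V/def2-TZVP//B3LYP-D3(BJ)/def2-SVP in the gas phase.

We come back to the barrier and set each single-point level against the level of the geometry, in the same order as before. In electronic energy in the gas phase, the change from B3LYP-D3(BJ)/def2-SVP to M06-2X/def2-TZVP//B3LYP-D3(BJ)/def2-SVP moves the barrier, counted from the minimum at the reactant end of the path, by 0.7 kcal/mol, which counts as about the same. In electronic energy in the gas phase, the change from B3LYP-D3(BJ)/def2-SVP to ωB97M-V/def2-TZVP//B3LYP-D3(BJ)/def2-SVP raises the barrier, counted from the minimum at the reactant end of the path, by 3.0 kcal/mol.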